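Question: for the cycloaddition `FC(F)(F)/[CH:9]=[CH:6]/[CH:7]=[CH2:2].CC(=O)/[CH:5]=[CH:8]/Cl>>CC(=O)[C@H:5]1[C@@H:9](C(F)(F)F)[CH:6]=[CH:7][CH2:2][C@@H:8]1Cl`, how does the computed barrier differ from one level of theory to another when every level uses the same set of optimised geometries?

Answer. Begin with the groups next to the reacting atoms. In the diene `FC(F)(F)/[CH:9]=[CH:6]/[CH:7]=[CH2:2]`, C9 carries the trifluoromethyl group, C6 and C7 are the inner carbons with one hydrogen each, and C2 is an unsubstituted methylene end. In the second molecule, `CC(=O)/[CH:5]=[CH:8]/Cl`, C5 carries the acetyl group and C8 carries the chlorine.

The product `CC(=O)[C@H:5]1[C@@H:9](C(F)(F)F)[CH:6]=[CH:7][CH2:2][C@@H:8]1Cl` tells which atoms are joined. C2-C8 forms, and C9-C5 forms. Thus the methylene end becomes bonded to the carbon with the chlorine, and the carbon with the trifluoromethyl group becomes bonded to the carbon with the acetyl group. C2-C7 drops to a single bond, C6-C9 drops to a single bond, and C8-C5 drops to a single bond. C7-C6 rises to a double bond. The product as drawn is a cyclohexene in which the trifluoromethyl, acetyl and chloro groups stand on three neighbouring carbons.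

At the saddle point the reacting atoms form a ring of six atoms; the diene is s-cis there and the approach is endo.

An energy needs a convention. Here the level is B3LYP-D3(BJ)/def2-SVP in the gas phase and the energies are given in electronic energy, unless something else is named; a barrier is counted from the separated molecules. The saddle point and the minima on both sides were optimised at that level alone, and every other level is a single point on those geometries.

Two things are open. What does each of the other three levels do to the barrier, seen from the geometry's own level? And what are the barriers themselves?

The shifts come before the barriers, and the order of levels starts with a change of the functional's name at the same basis set. There, set against B3LYP-D3(BJ)/def2-SVP, PBE0-D3(BJ)/def2-SVP//B3LYP-D3(BJ)/def2-SVP lowers the barrier, counted from the separated molecules, by 1.5 kcal/mol, both in electronic energy in the gas phase. Next comes the same name with the other basis set: set against B3LYP-D3(BJ)/def2-SVP, PBE0-D3(BJ)/def2-TZVP//B3LYP-D3(BJ)/def2-SVP raises the barrier, counted from the separated molecules, by 3.4 kcal/mol, both in electronic energy in the gas phase. The remaining level differs from the geometry's own in both parts of its name: set against B3LYP-D3(BJ)/def2-SVP, M06-2X/def2-TZVP//B3LYP-D3(BJ)/def2-SVP raises the barrier, counted from the separated molecules, by 7.3 kcal/mol, both in electronic energy in the gas phase.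

Now the barriers, in the same order of levels. The starting value for this saddle point is a barrier in electronic energy above the separated molecules at B3LYP-D3(BJ)/def2-SVP in the gas phase that comes to 9.2 kcal/mol. The single points then yield a barrier in electronic energy above the separated molecules at PBE0-D3(BJ)/def2-SVP//B3LYP-D3(BJ)/def2-SVP in the gas phase that comes to 7.7 kcal/mol. For the next level the result is a barrier in electronic energy above the separated molecules at PBE0-D3(BJ)/def2-TZVP//B3LYP-D3(BJ)/def2-SVP in the gas phase that comes to 12.5 kcal/mol. The remaining single points come out with a barrier in electronic energy above the separated molecules at M06-2X/def2-TZVP//B3LYP-D3(BJ)/def2-SVP in the gas phase that comes to 16.4 kcal/mol.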